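`C/[N:9]=[N+:6](\C)[N-:4]c1cccc(F)c1.FC(F)(F)[C:2]#[CH:1]`

Methyl groups sit on N9 and N6, a fluorinated phenyl ring sits on N4, and the trifluoromethyl group sits on C2, while C1 carries a hydrogen atom, in the reaction `C/[N:9]=[N+:6](\C)[N-:4]c1cccc(F)c1.FC(F)(F)[C:2]#[CH:1]>>C[N:9]1[N:6](C)[N:4](c2cccc(F)c2)[C:2](C(F)(F)F)=[CH:1]1`. On the left, N9 is doubly bonded to N6, which bears a formal positive charge, and N4 bears a formal negative charge. As drawn, from left to right, this step is a 1,3-dipolar cycloaddition of an azimine to an alkyne.

Two bonds form, N9-C1 and N4-C2. N9-N6 drops to a single bond. The triple bond C1-C2 of the alkyne is drawn as a double bond in the product, whose ring holds five atoms: N9, N6, N4, C2 and C1. The formal charges of the left-hand structure are gone from the drawn product, and every substituent stays on the atom that carried it.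

At the saddle point the reacting atoms form a ring of five atoms. That saddle point and the minima on both sides were optimised at B3LYP-D3(BJ)/def2-SVP in gas phase. The two other levels discussed here, M06-2X/6-31G(d) and ωB97X-D/def2-TZVP, are single points on those geometries. What does going from the geometry's own level to each of these do to the barrier, in sign and in size? And what height does each level assign to it? The case stops at these questions of size and direction: a ranking of the levels lies outside what it can show.

Throughout this discussion, energies are given in electronic energy at B3LYP-D3(BJ)/def2-SVP in the gas phase, unless something else is named, and a barrier is counted from the separated molecules. Taking the single points in turn, in electronic energy in the gas phase, the change from B3LYP-D3(BJ)/def2-SVP to M06-2X/6-31G(d)//B3LYP-D3(BJ)/def2-SVP raises the barrier, counted from the separated molecules, by 1.8 kcal/mol. For the remaining level, in electronic energy in the gas phase, the change from B3LYP-D3(BJ)/def2-SVP to ωB97X-D/def2-TZVP//B3LYP-D3(BJ)/def2-SVP raises the barrier, counted from the separated molecules, by 7.1 kcal/mol.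

What heights are these, level by level? The barrier in electronic energy above the separated molecules in the gas phase, always with the saddle point and the minima on both sides as optimised at B3LYP-D3(BJ)/def2-SVP, comes to 4.1 kcal/mol at B3LYP-D3(BJ)/def2-SVP, 5.9 kcal/mol at M06-2X/6-31G(d) and 11.2 kcal/mol at ωB97X-D/def2-TZVP.

The same levels also apply to the balance between the two sides of the reaction, with the ring product on one side and the two starting molecules on the other. What does each of them assign to it? The optimised minima themselves show a -70.8 kcal/mol reaction energy in electronic energy between the separate, relaxed molecules of the two sides at B3LYP-D3(BJ)/def2-SVP in the gas phase. Next comes a -74.6 kcal/mol reaction energy in electronic energy between the separate, relaxed molecules of the two sides at M06-2X/6-31G(d)//B3LYP-D3(BJ)/def2-SVP in the gas phase. The third value is a -67.4 kcal/mol reaction energy in electronic energy between the separate, relaxed molecules of the two sides at ωB97X-D/def2-TZVP//B3LYP-D3(BJ)/def2-SVP in the gas phase.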